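The bonds that form and break come first, and I read them off the step. `S=C=Nc1cc2nc(-c3cccs3)oc2[c:4]([I:1])c1.[Cu:3]<-1([O:2]C)<-[n]2c(-c3[n]1cccc3)cccc2>>[Cu:3]<-1([c:4]2c3oc(-c4sccc4)nc3cc(N=C=S)c2)(<-[n]2ccccc2-c2[n]1cccc2)([O:2]C)[I:1]`. In the drawing Cu3-C4 and Cu3-I1 form while C4-I1 breaks. What happens here is an oxidative addition of an aryl halide to a neutral copper complex. Now I look at the metal. The ligands of Cu3 at the start include bipyridine and methoxide. Bipyridine holds Cu3 through both of its ring nitrogens, and methoxide holds it through O2. Structures and energies stem from OrbMol v2, which is a neural network potential. Then I look at the partner. It is a benzoxazole, with a thiophene on the oxazole ring and an isothiocyanate group on the benzene ring. C4 sits in that benzene ring and carries I1, the one halogen in the drawing. The thiophene and the isothiocyanate group stay untouched from start to end, and I leave them aside.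

The drawing leaves me with questions. Do the two molecules begin as separate partners or as one unit? At the start the two molecules make up one complex. Does Cu3 already hold the aryl iodide? At the start the aryl halide lies beside the complex and is not bound to Cu3, so the barrier holds its whole approach. And which spin state do I work with? The complex was treated as a singlet at all three points.

Now I walk through the shape. How much of C4-I1 survives at the transition state? C4-I1 goes from 2.07 Å through 2.26 Å in the transition state to 3.03 Å. How far along are the new contacts on the metal? At the transition state Cu3-C4 is 2.11 Å, after the step 1.89 Å. At the saddle point Cu3-I1 is 2.54 Å, after the step 2.48 Å. What do the angles at Cu3 do? The angle C4-Cu3-I1 runs from 57° at the transition state to 87° after the step. At the transition state the angle O2-Cu3-C4 is 102°, after the step 90°. Does methoxide stay in place on the metal? Cu3-O2 moves from 1.90 Å at the saddle to 1.84 Å after the step. After the step Cu3 carries the aryl group and iodide as well as bipyridine and methoxide.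

Now I turn to the energies. OrbMol v2 imitates ωB97M-V/def2-TZVPD, and a small network taught at that level on like steps corrected its electronic energies. How much does the climb cost me? Gas-phase electronic energy is meant, counted from the starting minimum. I find a barrier that comes to 20.7 kcal/mol. One conformer and arrangement of the partners was followed, and a lower one is not ruled out. The end lies 8.1 kcal/mol above the start. I also note a return barrier of 12.6 kcal/mol. At the end of this step one nitrogen of the chelating ligand is held only loosely by copper.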